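Here is the problem as it is set. We take the step `[H]/N=[CH:5]/[N:7](C)[CH2:6][C:8](=O)OC>>C[N:7]=[CH2:6].[H]/N=[CH:5]\[C:8](=O)OC`, in which one molecule gives two. Unless something else is named, an energy here is an electronic energy at B3LYP-D3/TZVP in the gas phase, and a barrier is counted from the reactant as the data set optimised it on its own. The saddle point and the energies, at B3LYP-D3/TZVP, come from the RGD1 data set, which assigned the saddle point to this reaction with a trained classifier and reports no path followed from it at a DFT level; ours, on the data set's geometries, are the bond orders and charges, at B3LYP-D3(BJ)/def2-SVP. How high is the barrier, and how long are C8-C5, C6-C8 and N7-C5 at the transition state?

Let us read the drawing before anything else. In the reactant, C5 is the carbon of the imine group and it is bonded to N7. N7 carries a methyl group and the methylene carbon C6, and C6 carries the ester carbon C8. On the product side we find two molecules. One holds N7 and C6, now drawn with a double bond between them. The other holds C5 bonded directly to C8. So the bookkeeping is plain: C8-C5 forms, C6-C8 breaks, N7-C5 breaks, and C6-N7 rises to a double bond. The four atoms C5, N7, C6 and C8 make a ring of four at the transition state, and the ester group changes its carbon neighbour across that ring.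

What would one guess from the structures alone? The forecaster reasoned that a four-centre exchange of this kind is forbidden in its simplest suprafacial sense and should therefore cost a great deal. It thought that the imine on C5 and the ester on C8 would ease things by letting charge separate at the saddle point, and it expected the methyl group on N7 to support an iminium-like nitrogen. The forecaster concluded that these helpers would trim the cost but could not remove the price of the four-membered array. For the geometry, the forecaster pictured a synchronous exchange, so that the new carbon-carbon bond would still be long and the carbon-nitrogen bond would be clearly stretched.

Now the energy question. For this ring of four the calculation gives a barrier of 86.1 kcal/mol in electronic energy at B3LYP-D3/TZVP in the gas phase (above the reactant as the data set optimised it on its own). On the height: the blind forecast of 57.0 kcal/mol for the barrier in electronic energy at B3LYP-D3/TZVP in the gas phase (above the reactant as the data set optimised it on its own) came out 29.1 kcal/mol too low. For the balance of the two sides the calculation gives a reaction energy in electronic energy at B3LYP-D3/TZVP in the gas phase (between the molecules of the two sides, each as the data set optimised it on its own) that comes to 26.6 kcal/mol. For the way back we have a 59.5 kcal/mol reverse barrier in electronic energy at B3LYP-D3/TZVP in the gas phase (above the separate products, each as the data set optimised it on its own).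

Next, the shape of the ring at the saddle point. The calculation puts the three distances at 2.30 Å for C8-C5 and 2.68 Å for C6-C8 and 1.46 Å for N7-C5 at the transition state. On the new carbon-carbon contact: the forecast of 2.10 Å for C8-C5 came out 0.20 Å too short. On the carbon-nitrogen bond: the forecast of 1.95 Å for N7-C5 came out 0.49 Å too long.

How far has each bond changed in that one picture? A word on the measure we use: bond orders are Wiberg bond orders in the IAO basis and charges are IAO charges, at B3LYP-D3(BJ)/def2-SVP on the data set's geometries. For the bond that holds the ester group in the reactant, C6-C8 stands at 79% of its change in bond order at the transition state, and C6-C8 is further along than C8-C5 at the transition state. For the other two, C8-C5 stands at 26% of its change in bond order at the transition state, and N7-C5 stands at 24% of its change in bond order. Between the two breaking bonds, the bond order of C6-C8 at the transition state, 0.19, is smaller than that of N7-C5, 0.91. The fourth side of the ring shows a C6-N7 bond order of 1.57 at the transition state. As an overall measure of evenness the calculation gives a synchronicity of 0.58 at the transition state. On the timing: the forecast of a synchronous exchange did not hold, as C6-C8 is well ahead of C8-C5 and N7-C5.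

Does the ester carbon carry charge while it sits between its two partners? The calculation finds a charge of 0.21 e on C8 at the transition state and a charge of -0.10 e on C6.

Answer: a barrier of 86.1 kcal/mol in electronic energy at B3LYP-D3/TZVP in the gas phase (above the reactant as the data set optimised it on its own); C8-C5 at 2.30 Å and C6-C8 at 2.68 Å and N7-C5 at 1.46 Å at the transition state.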